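`C/[N:7]=[C:3](\C(F)(F)F)[CH-:6][N+:4]#[C:5]C(F)(F)F`

A trifluoromethyl group sits on C3 and another on C5, and a methyl group sits on N7, in the reaction `C/[N:7]=[C:3](\C(F)(F)F)[CH-:6][N+:4]#[C:5]C(F)(F)F>>C[n:7]1[c:3](C(F)(F)F)[cH:6][n:4][c:5]1C(F)(F)F`. The step drawn here, read from left to right, is a ring closure of a C-imidoyl nitrile ylide to an imidazole.

The reactant `C/[N:7]=[C:3](/[CH-:6][N+:4]#[C:5]C(F)(F)F)C(F)(F)F` is an open chain that runs N7, C3, C6, N4, C5, with a pair of formal charges in the middle of it: N4 carries the plus, and C6, which bears one hydrogen, carries the minus. N7 is an imine nitrogen, and C5 is the carbon of the triple bond. The product `Cn1c(C(F)(F)F)cnc1C(F)(F)F` is a neutral imidazole, a five-membered ring with two nitrogens. Reactant and product are isomers, with one molecule on each side and no atom gained or lost.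

One bond forms: C5-N7, and it closes the ring. No bond breaks outright, but the drawing of the others changes. In a drawing of the ring with localised double bonds, C3-N7, a double bond in the reactant, drops to a single bond. C6-C3, a single bond in the reactant, rises to a double bond. C5-N4, a triple bond in the reactant, is a double bond in the ring. The two trifluoromethyl groups now stand on the ring carbons on either side of N7, and C6 is the one ring carbon with a hydrogen.

Energies, geometries and harmonic frequencies alike come from B3LYP-D3(BJ)/def2-SVP, gas phase; a reaction energy here is the product side's energy less the reactant side's, taken between the reactant and the product, each at its lowest located minimum; in this class one molecule becomes another. This step has an electronic reaction energy of -67.8 kcal/mol; with zero-point energy it stands at -65.1 kcal/mol: a correction of +2.7 kcal/mol. Zero-point energy is what vibrations hold even at absolute zero, and the correction is its change from the reactant side to the product side; as many molecules leave as entered, and what changes is how stiff the vibrations are. Class aside, over 17,607 computed steps in which one molecule becomes another, none larger than 26 non-hydrogen atoms, the correction has a median of 0.0 kcal/mol, and four in five lie between -0.9 kcal/mol and +1.9 kcal/mol; without a class to go by, the rule by the count of molecules gives the estimate: the electronic reaction energy itself, with a margin of 1.9 kcal/mol. In this one class 77 steps are counted: median correction +3.0 kcal/mol, four fifths of them between +2.7 kcal/mol and +3.3 kcal/mol; this step's own correction lies at the lower end of that range. The class's own rule puts the reaction energy with zero-point energy of a further step of the class at its electronic reaction energy plus 3.0 kcal/mol, margin 0.3 kcal/mol, and at least four in five of the counted corrections lie that near the median; both margins are on the correction between the two kinds of energy, neither on the level's own error. Worked on this step, the rule by the count of molecules keeps -67.8 kcal/mol; the calculation has -65.1 kcal/mol; the two lie 2.7 kcal/mol apart, outside the count's margin of 1.9 kcal/mol. Worked with the class's median, -67.8 kcal/mol plus 3.0 kcal/mol comes to -64.8 kcal/mol, which lies 0.3 kcal/mol from the computed -65.1 kcal/mol, inside the class's margin of 0.3 kcal/mol; here the class's rule comes nearer.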